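A: Start from the drawn structures. The hydrogen member is `[H]/[N:3]=[CH:6]/[C:7](=C)[C:5]#N`, the amino member `[H]/[N:3]=[C:6](\N)[C:7](=C)[C:5]#N`. In each, an imine nitrogen N3 is double-bonded to C6, C6 is joined to C7, and C7 carries a methylene end and the cyano carbon C5.

B: And the products?

A: `C=[C:7]=[CH:6][NH:3][C:5]#N` and `C=[C:7]=[C:6](N)[NH:3][C:5]#N`. The cyano group leaves C7 and arrives on N3. N3-C5 forms, C7-C5 breaks. The reacting atoms N3, C6, C7 and C5 form a ring of four atoms at the transition state.

B: Where does the one change sit?

A: On C6, which bears a hydrogen in one member and an amino group in the other. C6 takes part in neither the forming nor the breaking bond; it is the neighbour of both N3 and C7.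

B: Then the open questions. What does the group on C6 do to the barrier? What does it do to N3 and C7, the atoms next to it, at the transition state? Where does each step end?

A: The convention for the energies: what follows is electronic energy at ωB97M-V/def2-TZVP on geometries from B3LYP-D3(BJ)/def2-SVP in the gas phase wherever nothing else is named, with each barrier counted from the minimum at the reactant end of the path. For the barrier, the calculation finds that going from the hydrogen member to the amino member lowers the barrier in electronic energy above the minimum at the reactant end of the path at ωB97M-V/def2-TZVP//B3LYP-D3(BJ)/def2-SVP in the gas phase by 8.5 kcal/mol, from 77.8 kcal/mol to 69.3 kcal/mol.

B: Now the transition states. What do bond order and charge mean here?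

A: For both, bond orders are Wiberg bond orders in the IAO basis and charges are IAO charges, at B3LYP-D3(BJ)/def2-SVP. On position along the path, the transition state is late in both members.

B: Which of the two bonds to C5 has come further?

A: In the computed bond orders, at the transition state of the hydrogen member, C7-C5 is less advanced than N3-C5. Across the pair, the two members are about the same in the mean share of their change in bond order that the two forming and breaking bonds have made, the charge on C5 and the synchronicity, all at the transition state.

B: That leaves the two neighbours of C6. Begin with C7, the atom that gives up the cyano group.

A: In the computed charges, the charge on C7 at the transition state of the amino member, -0.18 e, is more negative than that at the transition state of the hydrogen member, -0.11 e.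

B: And N3, the atom that receives it?

A: There, the charge on N3 at the transition state of the hydrogen member, -0.23 e, is more positive than that at the transition state of the amino member, -0.29 e.

B: Where does each step end?

A: At the product end, the reaction energy in electronic energy between the minima at the two ends of the path at ωB97M-V/def2-TZVP//B3LYP-D3(BJ)/def2-SVP in the gas phase for the amino member, 30.5 kcal/mol, is higher than that for the hydrogen member, 24.0 kcal/mol.

B: Which charge on N3 goes with which barrier?

A: In this pair the lower barrier in electronic energy above the minimum at the reactant end of the path at ωB97M-V/def2-TZVP//B3LYP-D3(BJ)/def2-SVP in the gas phase goes with the more negative charge on N3 at the transition state.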